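The alkyne `CC(C)(OC(F)(F)F)[C:9]#[CH:3]` has two reacting carbons. C3 is the terminal one and carries a hydrogen. C9 is the inner one, bonded to a carbon that bears two methyl groups and a trifluoromethoxy group. In the boron compound `C[B:6](C)[Cl:1]`, B6 carries two methyl groups and Cl1.

Written out, the step is `CC(C)(OC(F)(F)F)[C:9]#[CH:3].C[B:6](C)[Cl:1]>>CC(C)(OC(F)(F)F)/[C:9](=[CH:3]/[B:6](C)C)[Cl:1]`.

As drawn, from left to right, this step is a haloboration of an alkyne, boron and the halogen adding to one side over four centres.

Which bonds does the drawing ask to change? C3-B6 forms, C9-Cl1 forms and B6-Cl1 breaks. C3-C9 is drawn triple on the left and double on the right. In the product, boron stands on the terminal carbon, which keeps its hydrogen, and chlorine stands on the inner carbon, next to the carbon with the two methyl groups.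

Where do the structures of this path come from? The saddle point and the minima on both sides were optimised at B3LYP-D3(BJ)/def2-SVP. Each other level here, M06-2X/def2-TZVP and ωB97M-V/def2-TZVP, is a single point on those geometries.

Three questions remain open. How far does the barrier differ from level to level? How high does it stand at each? And what becomes of the reaction energy? What follows is electronic energy at B3LYP-D3(BJ)/def2-SVP in the gas phase, with each barrier counted from the separated molecules, wherever nothing else is named.

Start with the shift at the first of the two single-point levels. With B3LYP-D3(BJ)/def2-SVP as the reference, M06-2X/def2-TZVP//B3LYP-D3(BJ)/def2-SVP gives a barrier, counted from the separated molecules, that is 7.3 kcal/mol higher, in electronic energy in the gas phase.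

Now the second of them. With B3LYP-D3(BJ)/def2-SVP as the reference, ωB97M-V/def2-TZVP//B3LYP-D3(BJ)/def2-SVP gives a barrier, counted from the separated molecules, that is 4.7 kcal/mol higher, in electronic energy in the gas phase.

How high is the barrier itself at each level? For this saddle point, the barrier in electronic energy above the separated molecules in the gas phase, always with the saddle point and the minima on both sides as optimised at B3LYP-D3(BJ)/def2-SVP, comes to 13.1 kcal/mol at B3LYP-D3(BJ)/def2-SVP, 20.4 kcal/mol at M06-2X/def2-TZVP and 17.8 kcal/mol at ωB97M-V/def2-TZVP.

What separates the two sides of the equation? The calculation places the product at a -17.8 kcal/mol reaction energy at B3LYP-D3(BJ)/def2-SVP in the gas phase, in electronic energy, between the separate, relaxed molecules of the two sides. Next comes a -12.4 kcal/mol reaction energy at M06-2X/def2-TZVP//B3LYP-D3(BJ)/def2-SVP in the gas phase, in electronic energy, between the separate, relaxed molecules of the two sides. The third entry is a -13.5 kcal/mol reaction energy at ωB97M-V/def2-TZVP//B3LYP-D3(BJ)/def2-SVP in the gas phase, in electronic energy, between the separate, relaxed molecules of the two sides.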